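Notes on one reactant with two channels. The reactant is `C[C:6](C/[C:7](N)=[CH:2]\N)=[O:1]`, and with the labels of the other channel it is `C[C:6](=O)[CH2:3]/[C:7](N)=[CH:2]\N`. C6 is a carbonyl carbon: it carries O1 by a double bond, a methyl group, and C3. C3 is a methylene carbon between C6 and C7. C7 carries an amino group and a double bond to C2, and C2 carries the second amino group and one hydrogen. Each carbon of the double bond thus bears an amino group, and one carbon separates that double bond from the carbonyl group.

Channel 1 is `C[C:6](C/[C:7](N)=[CH:2]\N)=[O:1]>>C[C@@:6]12C[C@:7]1(N)[C@H:2](N)[O:1]2`. C6-C7 forms and C2-O1 forms, and nothing is marked as broken. C7-C2 drops to a single bond, and C6-O1 drops to a single bond. In the product C6, C3 and C7 make a three-membered ring, and C6, C7, C2 and O1 make a four-membered ring. The two rings share C6-C7.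

Channel 2 is `C[C:6](=O)[CH2:3]/[C:7](N)=[CH:2]\N>>C[C:6](=O)[C@@H:2](N)[C:7](N)=[CH2:3]`. C6-C2 forms and C3-C6 breaks. C3-C7 rises to a double bond, and C7-C2 drops to a single bond. In the product C6 is bonded to C2, C3 is a terminal methylene on C7, and no ring is drawn. Both channels make a new bond at C6. At both saddle points the reacting atoms form a ring of four atoms.

Now what a forecaster made of the structures. The forecaster reasoned that the two amino groups would make the double bond strongly electron-rich. It reasoned that the ketone would be the only acceptor, and that charge would flow toward the carbonyl in either channel. For channel 1 the forecaster reasoned that the chain would have to bend until C7 could reach C6 and C2 could reach O1. The forecaster thought that the fused small rings would put the product high above the reactant, and that the barrier would lie above that again. For channel 2 the forecaster reasoned that the two amino groups would support positive charge developing at C7 and C2 while electron density moved onto O1. It also expected a product close in energy to the reactant. The forecaster expected that channel 2 would have the lower barrier of the two, and it guessed a figure for the gap between them.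

The energies are the RGD1 data set's own, at B3LYP-D3/TZVP; the set assigned each saddle point to its reaction with a trained classifier and reports no path followed from any of them at a DFT level; bond orders and charges are ours, at B3LYP-D3(BJ)/def2-SVP on the data set's geometries.

Barriers are counted from the reactant as the data set optimised it on its own; unless something else is named they are given in electronic energy, in the gas phase, at B3LYP-D3/TZVP.

On the two barriers as the calculation has them: the blind forecast that channel 2 would have the lower barrier holds: the barrier in electronic energy at B3LYP-D3/TZVP in the gas phase (above the reactant as the data set optimised it on its own) on channel 1, 65.9 kcal/mol, is higher than that on channel 2, 53.7 kcal/mol. Channel 2 has the lower barrier of the two channels told here, and the barrier in electronic energy at B3LYP-D3/TZVP in the gas phase (above the reactant as the data set optimised it on its own) of channel 2 lies 12.2 kcal/mol below that of channel 1. The blind forecast of 20.0 kcal/mol for the gap by which channel 2 would lie below the other, both barriers taken in electronic energy at B3LYP-D3/TZVP in the gas phase (above the reactant as the data set optimised it on its own), came out 7.8 kcal/mol too large.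

What do the two saddle points look like? The bond orders are of Wiberg's kind, in the IAO basis, at B3LYP-D3(BJ)/def2-SVP on the data set's geometries. Channel 1 shows 1.66 Å for C6-C7 and 2.28 Å for C2-O1 at the transition state of channel 1. On how far each bond has come there: C6-C7 stands at 71% of its change in bond order, and C2-O1 stands at 18% of its change in bond order. At the transition state of channel 1, C2-O1 is less advanced than C6-C7.

Channel 2 has one bond forming and one breaking, and their lengths can be set side by side: C6-C2 at the transition state of channel 2, 1.87 Å, and C3-C6, 1.85 Å, are about the same. Measured on the same scale, C6-C2 stands at 61% of its change in bond order at the transition state of channel 2, and C3-C6 stands at 40% of its change in bond order. At the transition state of channel 2, C3-C6 is less advanced than C6-C2. The transition state is central in both channels.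

Now the two sides of each channel: the reaction energy in electronic energy at B3LYP-D3/TZVP in the gas phase (between the molecules of the two sides, each as the data set optimised it on its own) on channel 1, 37.2 kcal/mol, is higher than that on channel 2, -0.1 kcal/mol.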